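Here is the step, as drawn: `O=[C:2]1[C@@H:4]2[C@@H](c3cccs3)C[C@@H:6]([CH:1]=[CH:3]2)[O:9]1>>O=[C:2]=[O:9].c1csc([C@H]2C[CH:6]=[CH:1][CH:3]=[CH:4]2)c1`.

I start with the bonds. C4-C2 breaks. C6-O9 breaks. No new bond joins atoms that were apart in the reactant.

Now I read the skeleton. The reactant is bicyclic. C4 and C6 are the bridgeheads. One bridge runs through C2 and O9, and C2 carries the carbonyl oxygen. A second bridge runs through C3 and C1, which share a double bond. The third bridge has two carbons: the one beside C4 bears the thiophene ring, and the one beside C6 is a methylene.

Next I follow the bonds that remain. O9-C2 rises to a double bond, and that fragment leaves as carbon dioxide. C3-C1 drops to a single bond. C4-C3 rises to a double bond. C1-C6 rises to a double bond. What stays behind is a six-membered ring with two double bonds and the thiophene ring on one of its carbons.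

The step drawn here, read from left to right, is a retro-Diels-Alder loss of carbon dioxide from the bicyclic adduct of a 2-pyrone and an alkene.

I have the two ends now. How high is the saddle point between them? And is that height one number or several? I fix a convention before I answer.

Read every energy as electronic energy at ωB97M-V/def2-TZVP on geometries from B3LYP-D3(BJ)/def2-SVP in the gas phase unless the sentence names something else, and every barrier as measured from the reactant at its lowest located minimum.

On that footing the step has a barrier of 38.6 kcal/mol at ωB97M-V/def2-TZVP//B3LYP-D3(BJ)/def2-SVP in the gas phase, in electronic energy, above the reactant at its lowest located minimum.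

Now I hold the structures still and change only the way the energy is worked out. What happens to the number?

Keeping the structures of the saddle point and of the minima on both sides as B3LYP-D3(BJ)/def2-SVP gave them, the barrier in electronic energy above the reactant at its lowest located minimum in the gas phase is 31.8 kcal/mol at B3LYP-D3(BJ)/def2-SVP, 29.1 kcal/mol at B3LYP-D3(BJ)/def2-TZVP, 37.1 kcal/mol at PBE0-D3(BJ)/def2-SVP, 35.6 kcal/mol at ωB97X-D/6-311+G(d,p) and 38.6 kcal/mol at ωB97M-V/def2-TZVP.

I want each shift on its own, counted from the method that made the geometries. I begin with the same functional in a new basis set.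

Set against B3LYP-D3(BJ)/def2-SVP, B3LYP-D3(BJ)/def2-TZVP//B3LYP-D3(BJ)/def2-SVP lowers the barrier, counted from the reactant at its lowest located minimum, by 2.7 kcal/mol, both in electronic energy in the gas phase.

I move on to the second comparison.

Set against B3LYP-D3(BJ)/def2-SVP, PBE0-D3(BJ)/def2-SVP//B3LYP-D3(BJ)/def2-SVP raises the barrier, counted from the reactant at its lowest located minimum, by 5.3 kcal/mol, both in electronic energy in the gas phase.

I come to the third comparison.

Set against B3LYP-D3(BJ)/def2-SVP, ωB97X-D/6-311+G(d,p)//B3LYP-D3(BJ)/def2-SVP raises the barrier, counted from the reactant at its lowest located minimum, by 3.8 kcal/mol, both in electronic energy in the gas phase.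

One question remains: where does the step lead?

The step has a reaction energy of -4.0 kcal/mol at ωB97M-V/def2-TZVP//B3LYP-D3(BJ)/def2-SVP in the gas phase, in electronic energy, between the minima at the two ends of the path.

It also has a reaction energy of -7.0 kcal/mol at B3LYP-D3(BJ)/def2-SVP in the gas phase, in electronic energy, between the minima at the two ends of the path.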